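The question is which bonds change in `O=[N+]([O-])c1ccc(/[CH:4]=[CH:9]\[CH2:1][O:6][C:5](C(F)(F)F)=[NH:8])cc1>>O=[N+]([O-])c1ccc([C@@H:4]([NH:8][C:5](C(F)(F)F)=[O:6])[CH:9]=[CH2:1])cc1` and how high the barrier of this step is in two kinds of calculation. N8-C4 has to form and O6-C1 has to break. As drawn, from left to right, this step is a [3,3]-sigmatropic rearrangement of an allylic imidate to an amide (the Overman type).

The reactant is a neutral open-chain molecule in which the atoms N8, C5, O6, C1, C9 and C4 are joined in that sequence. N8 carries one hydrogen and is double-bonded to C5. C5 also bears a trifluoromethyl group and is singly bonded to O6. O6 is bonded to C1, a methylene carbon, and C1 is joined to C9. C9 carries one hydrogen and is double-bonded to C4. C4 carries one hydrogen and a phenyl ring with a nitro group in the para position. This double bond is drawn Z, with the phenyl ring and C1 on the same side. The nitro group is drawn with a positive nitrogen and a negative oxygen, and neither it nor the trifluoromethyl group takes part in the bond changes.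

Besides the bond that forms and the bond that breaks, four bonds change order: C5-O6 rises to a double bond, C1-C9 rises to a double bond, N8-C5 drops to a single bond and C9-C4 drops to a single bond. At the saddle point the six reacting atoms form a ring with a chair shape.

The product is an amide with a new N8-C4 bond, a carbonyl group at C5 and a terminal vinyl group made up of C9 and C1. N8 now bears C4, C5 and one hydrogen, and C4 is a stereocentre as drawn, bearing N8, C9, the phenyl ring and one hydrogen.

Electronic energies in the gas phase, barriers from the reactant at its lowest located minimum; both levels on geometries from B3LYP-D3(BJ)/def2-SVP. This step's barrier is 42.3 kcal/mol at M06-2X/def2-TZVP and 39.7 kcal/mol at ωB97M-V/def2-TZVP: it moves by -2.6 kcal/mol. The 122 steps of its class computed alike show -2.0 kcal/mol in the median for that change, eight of ten between -3.0 kcal/mol and -1.3 kcal/mol: this step lies inside that span. In eight of ten or more of these steps the class's median, added to the barrier at M06-2X/def2-TZVP, gave the barrier at ωB97M-V/def2-TZVP to within 1.0 kcal/mol: on a next step of the class computed alike allow for that much. For this step too the sum came within the allowance: 40.3 kcal/mol, 0.6 kcal/mol from its barrier at ωB97M-V/def2-TZVP; without the median added the miss is 2.6 kcal/mol; this step is itself among the 122 steps counted.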